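`[CH:3]#[N+:4][O-:7].[CH2:2]=[S:5]`

For the bonds to be made and broken at C3, S5, O7 and C2, start from the drawing: `[CH:3]#[N+:4][O-:7].[CH2:2]=[S:5]>>[CH:3]1=[N:4][O:7][CH2:2][S:5]1`. As drawn, from left to right, this step is a 1,3-dipolar cycloaddition of a nitrile oxide to a thiocarbonyl group. On the left stand two small molecules. The nitrile oxide is a chain of three heavy atoms: C3 carries one hydrogen and a triple bond to N4, N4 has a formal plus charge, and O7, bonded to N4, has a formal minus charge. The thiocarbonyl partner is thioformaldehyde, where C2 carries two hydrogens and a double bond to S5, and S5 carries nothing further. On the right stands one neutral molecule, a five-membered ring of C3, N4, O7, C2 and S5. C3-S5 is a new bond, and O7-C2 is a new bond. S5-C2 drops to a single bond. C3-N4, triple on the left, drops to a double bond. No bond is lost outright, and both formal charges are gone. Beside its two hydrogens, C2 carries O7 and S5 on the right. The energies are electronic, in the gas phase; one set of geometries, optimised at B3LYP-D3(BJ)/def2-SVP, serves both levels; reaction energies are differences between the separate, relaxed molecules of the two sides. For this step the calculation gives a reaction energy of -48.5 kcal/mol at M06-2X/def2-TZVP and of -49.9 kcal/mol at ωB97M-V/def2-TZVP, a shift of -1.4 kcal/mol. Within the class, over 71 counted steps, the shift has its median at -3.2 kcal/mol; -4.5 kcal/mol to -2.2 kcal/mol holds eight of ten; this step is among those counted and lies over that span. On a further step of the class, the reaction energy at ωB97M-V/def2-TZVP is estimated as the one at M06-2X/def2-TZVP less 3.2 kcal/mol; 1.3 kcal/mol is the margin, as far as that span reaches from the median; what the margin covers is the shift's spread among the counted steps, not the error of either level. Applied to this step, the rule turns -48.5 kcal/mol into -51.7 kcal/mol (less 3.2 kcal/mol), where ωB97M-V/def2-TZVP gives -49.9 kcal/mol; the two values lie 1.8 kcal/mol apart, outside the margin.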